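`Fc1c(F)c(F)c([N:4]=[N+:2]=[N-:3])c(F)c1F.N#CC[CH:8]=[CH2:7]`

N4-C8 and N3-C7 are the two bonds I have to make here, and the step as drawn is `Fc1c(F)c(F)c([N:4]=[N+:2]=[N-:3])c(F)c1F.N#CC[CH:8]=[CH2:7]>>N#CC[C@H:8]1[N:4](c2c(F)c(F)c(F)c(F)c2F)[N:2]=[N:3][CH2:7]1`. No bond is drawn as breaking. The azide is `Fc1c(F)c(F)c([N:4]=[N+:2]=[N-:3])c(F)c1F`, a chain of three nitrogens with N4 bonded to the pentafluorophenyl ring, N2 in the middle and N3 at the free end. The alkene is `N#CC[CH:8]=[CH2:7]`: C8 carries the cyanomethyl arm and C7 is the plain methylene end. Reading the drawing from left to right, N4-N2 drops to a single bond and C8-C7 drops to a single bond. The product is `N#CC[C@@H:8]1[CH2:7][N:3]=[N:2][N:4]1c1c(F)c(F)c(F)c(F)c1F`, which holds a five-membered ring of three nitrogens and two carbons. In that ring N3 is bonded to C7 and N4 to C8, so the nitrogen with the aryl ring sits next to the carbon with the arm. N2 and N3 are joined by a double bond as drawn. The cyano group is drawn unchanged on both sides, and so are the five fluorines on the ring.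

The step drawn here, read from left to right, is a 1,3-dipolar cycloaddition of an azide to an alkene.

What I want from the calculation is a walk along this path, with the numbers tied to the atoms. Unless something else is named, barriers are counted from the complex of the two partners and given in electronic energy, in the gas phase, at B3LYP-D3(BJ)/def2-SVP. For the bonds, by bond order is meant the Wiberg bond order in the IAO basis. The atoms to watch are N4 and C8, and N3 and C7: at 25% of the stretch of the path in which the bonds change, the electronic energy at B3LYP-D3(BJ)/def2-SVP in the gas phase is 15.0 kcal/mol above the complex of the two partners, with N4-C8 at 2.36 Å (bond order 0.13), N3-C7 at 2.34 Å (0.17).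

A chemist planning this step wants the top of the climb. Where does the transition state lie? The transition state is reached at 46% of the stretch of the path in which the bonds change. How high is that barrier? The calculation gives an 18.3 kcal/mol barrier in electronic energy above the complex of the two partners at B3LYP-D3(BJ)/def2-SVP in the gas phase. Beside it comes a 22.8 kcal/mol barrier in electronic energy above the complex of the two partners at ωB97M-V/def2-TZVP//B3LYP-D3(BJ)/def2-SVP in the gas phase. How far have the two forming bonds come there? The two forming bonds have made 36% of their change in bond order at the transition state, on average: by that measure (under 40% early, over 60% late) it is early; where it lies on the way, in per cent of the stretch, is another measure. Along the path the bonds change in one stage.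

Back to the two pairs, N4 with C8 and N3 with C7: at 96% of the stretch of the path in which the bonds change, the electronic energy at B3LYP-D3(BJ)/def2-SVP in the gas phase is 8.4 kcal/mol below the complex of the two partners, with N4-C8 at 1.66 Å (bond order 0.85), N3-C7 at 1.53 Å (0.96). At 96% of that stretch the path is not yet at its end: the energy there lies 12.4 kcal/mol above the minimum at the product end of the path. The calculation finds a reaction energy that comes to -20.8 kcal/mol in electronic energy between the minima at the two ends of the path at B3LYP-D3(BJ)/def2-SVP in the gas phase.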